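How far does the barrier of this step depend on the kind of calculation, and what should I allow for on the next step of its class?

Let us begin with the drawing and with the groups that sit at the atoms taking part: `FC(F)(F)[C:9]#[N+:2][O-:8].COC(=O)[C:6](Cl)=[CH2:4]>>COC(=O)[C@:6]1(Cl)[C:9](C(F)(F)F)=[N:2][O:8][CH2:4]1`.

As drawn, from left to right, this step is a 1,3-dipolar cycloaddition of a nitrile oxide to an alkene.

On the left stands the nitrile oxide. Its carbon, C9, carries the trifluoromethyl group and is drawn with a triple bond to N2. N2 bears a formal positive charge, and the terminal oxygen, O8, bears a formal negative charge. The three atoms make a chain, C9, N2, O8, with C9 and O8 as its two ends.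

The alkene has all its substituents on one carbon. C6 bears a chlorine atom and the methyl ester group, which is attached through its carbonyl carbon. C4, at the other end of the double bond, is a methylene end with two hydrogens and nothing else.

Now pair the ends as the drawing pairs them. The new bond C9-C6 forms between the carbon with the trifluoromethyl group and the carbon with the chlorine and the ester. The new bond O8-C4 forms between the terminal oxygen and the methylene end. In the same step C6-C4 drops to a single bond, and C9-N2, drawn as a triple bond on the left, is drawn as a double bond on the right.

What is new in the product is the ring through C6, C9, N2, O8 and C4, with the formal charges gone and C6 now a carbon with four different substituents.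

Counted from the separated molecules: electronic energies, gas phase, geometries from B3LYP-D3(BJ)/def2-SVP throughout.

Between M06-2X/def2-TZVP and ωB97M-V/def2-TZVP this step's barrier moves by -3.2 kcal/mol: from 16.3 kcal/mol to 13.1 kcal/mol.

Among the 1,453 steps of its class computed alike the median move is -3.1 kcal/mol; between -3.7 kcal/mol and -2.2 kcal/mol lie eight of ten: this step lies inside that span.

Add the class's median to a barrier at M06-2X/def2-TZVP: in eight of ten or more of these steps the sum lay within 0.9 kcal/mol of the barrier at ωB97M-V/def2-TZVP; on a next step of the class allow for as much.

This step's own sum, 13.2 kcal/mol, misses its barrier at ωB97M-V/def2-TZVP by 0.1 kcal/mol: within the allowance.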